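I begin where the forecaster began. The forecaster thought of one water molecule adding across the nitroso double bond in one event. I set the structures down for myself: `CN(O)C(=O)[N:3]=[O:2].[OH2:1]>>CN(O)C(=O)[N:3]([OH:2])[OH:1]`. The reactants are `CN(O)C(=O)N=O` and `O`. The product is one molecule, `CN(O)C(=O)N(O)O`.

I read the bonds off the drawing. N3-O1 forms. O2-H1 forms. O1-H1 breaks. N3-O2 is drawn double in the reactant and single in the product. The reacting atoms N3, O2, H1 and O1 make a ring of four.

Now the forecaster's reasoning on the height. The forecaster reasoned that a four-membered ring would make the event costly. It reasoned that a lone water would have to serve as nucleophile and as acid, with no second molecule to relay the proton. The forecaster argued that the neighbouring carbonyl group would pull density from N3 and make it a better electrophile. It thought that this should take something off the barrier. From these two pulls the forecaster guessed its barrier.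

Next the proton. The forecaster expected H1 to sit roughly between the two oxygens. It reasoned that the nitrogen-oxygen bond would form ahead of full proton transfer. The forecaster guessed a length for each of the two bonds to H1. With a partly made bond to nitrogen as well, the forecaster judged that the transition state would be central.

That is the forecast. I turn to the saddle point itself. I want the geometry of the ring. The calculation gives lengths of 1.64 Å for N3-O1 and 1.35 Å for O2-H1 and 1.15 Å for O1-H1 at the transition state. On the two bonds to the proton: O1-H1 at the transition state, 1.15 Å, is shorter than O2-H1, 1.35 Å.

Lengths are one thing. I also want to know what share of its change each bond has made. I fix the meaning of the terms: charges are IAO charges and bond orders are Wiberg bond orders in the IAO basis, at B3LYP-D3(BJ)/def2-SVP on the data set's geometries. At nitrogen the calculation gives an N3-O1 bond order of 0.76 at the transition state, and an N3-O2 bond order of 1.14. The proton shows an O1-H1 bond order of 0.51 and an O2-H1 bond order of 0.34. As shares: N3-O1 has made 75% of its change in bond order. For the proton, O1-H1 has made 43% of its change in bond order, and O2-H1 has made 41% of its change in bond order. I compare the heavy-atom bond with the new bond to hydrogen: at the transition state, O2-H1 is less advanced than N3-O1. For the two bonds to H1 the calculation says that at the transition state, O1-H1 and O2-H1 are about equally far along. Over all three, on average the three forming and breaking bonds stand at 53% of their change in bond order at the transition state.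

I glance at the charges in the ring. The calculation puts 0.35 e on H1 and -0.52 e on O2. It also puts -0.39 e on O1 and 0.08 e on N3.

Now the energies. I need a convention: barriers are counted from the separate reactants, each as the data set optimised it on its own; unless something else is named they are given in electronic energy, in the gas phase, at B3LYP-D3/TZVP. The energies are the RGD1 data set's own, at B3LYP-D3/TZVP; the set assigned the saddle point to this reaction with a trained classifier and reports no path followed from it at a DFT level; bond orders and charges are ours, at B3LYP-D3(BJ)/def2-SVP on the data set's geometries. For the forward step the calculation gives a barrier of 49.4 kcal/mol in electronic energy at B3LYP-D3/TZVP in the gas phase (above the separate reactants, each as the data set optimised it on its own). Between the two sides it gives a reaction energy of 6.9 kcal/mol in electronic energy at B3LYP-D3/TZVP in the gas phase (between the molecules of the two sides, each as the data set optimised it on its own). For the way back it gives a 42.5 kcal/mol reverse barrier in electronic energy at B3LYP-D3/TZVP in the gas phase (above the product as the data set optimised it on its own).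

I go through the guesses one at a time. On the height: the blind forecast of 36.0 kcal/mol for the barrier in electronic energy at B3LYP-D3/TZVP in the gas phase (above the separate reactants, each as the data set optimised it on its own) came out 13.4 kcal/mol too low. On the new bond to the proton: the blind forecast of 1.22 Å for O2-H1 at the transition state came out 0.13 Å too short, which counts as a hit. On the old bond to the proton: the forecast of 1.25 Å for O1-H1 came out 0.10 Å too long, which counts as a hit. On the look of the saddle point: the blind forecast that the transition state would be central holds: the saddle point is central.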